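`[RhH:1]<-1(<-[C-]#[O+])(<-[CH:6](=[CH2:4]1)Cn1sc(=O)n(Cc2ccccc2)c1=O)(<-[P:2](C(C)C)(C(C)C)C(C)C)<-[C-:3]#[O+]`

Next to the metal Rh1 sit the groups that decide this step, and the drawing sets them out: `[RhH:1]<-1(<-[C-]#[O+])(<-[CH:6](=[CH2:4]1)Cn1sc(=O)n(Cc2ccccc2)c1=O)(<-[P:2](C(C)C)(C(C)C)C(C)C)<-[C-:3]#[O+]>>[Rh:1]([C@@H:6](Cn1c(=O)n(Cc2ccccc2)c(s1)=O)[CH3:4])(<-[P:2](C(C)C)(C(C)C)C(C)C)(<-[C-:3]#[O+])<-[C-]#[O+]`

In the starting complex Rh1 holds triisopropylphosphine and two carbon monoxide ligands. Rh1 also holds the hydride H1 and, side-on, the alkene C6-C4. C6 bears a methylene group attached to a nitrogen of a five-membered ring, which contains a sulfur, a second nitrogen with a benzyl group, and two carbonyl groups. What happens here is a hydride shift from rhodium to the end carbon of a bound alkene. In the drawing C4-H1 forms while Rh1-H1 and Rh1-C4 break. The drawing ends with Rh1 on C6 as a secondary alkyl whose C4 is now a methyl group, and the phosphine and both carbonyl groups stay on the metal. The alkene starts turned across the bond from Rh1 to H1 and must line up on the way. Structures and energies were produced by OrbMol v2, a neural network potential.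

The forecaster worked blind, with the drawing, the kind of step and a note on the starting form, and no number. The forecaster judged the start a crowded hydride whose alkene had to turn about its axis, giving up some electron flow from a metal already drained by the carbonyl groups, and took that cost as a good part of a moderate barrier. The hydride looked mobile and held by the metal throughout, which suggested an early saddle point with the metal-hydride bond stretched only a little and the new carbon-hydrogen bond long yet clearly formed. Putting the metal on the substituted carbon C6 beside the bulky phosphine seemed to add strain, and a branched alkyl seemed a weaker partner for the metal than a linear one, with the electron-withdrawing substituent only partly making up for this. The forecaster pictured the product as a roughly square planar alkyl with a contact from a neighbouring hydrogen. Trading the alkene pi bond and the metal-hydride bond for two new sigma bonds looked favourable, but the lost coordination site and the crowding at the branched carbon seemed to limit the gain, leaving a mildly downhill step.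

The calculation answers this forecast point by point, beginning with the moving hydrogen. Before the step Rh1-H1 is 1.56 Å, at the transition state 1.61 Å; the guess for Rh1-H1 at the transition state, 1.65 Å, proved 0.04 Å too long. C4-H1 is 1.61 Å at the saddle point and 1.09 Å after the step; for C4-H1 at the saddle the forecast was 1.70 Å, 0.09 Å too long. The alkene carbons come next. Rh1-C4 is 2.23 Å in the transition state, and Rh1-C6 measures 2.13 Å at the saddle. C6-C4 is 1.40 Å before the step, 1.43 Å at the saddle and 1.53 Å after the step. At the transition state the angle C6-Rh1-H1 comes to 76°. The remaining ligands complete the geometry. Rh1-C3 is 1.93 Å before the step, 1.98 Å at the saddle and 1.89 Å after the step, and Rh1-P2 is 2.43 Å before the step and 2.39 Å in the transition structure.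

OrbMol v2 aims to copy ωB97M-V/def2-TZVPD; a small network trained at that level on similar steps corrected the electronic energies. One arrangement of the ligands was computed. Barriers count from the first minimum, in gas-phase electronic energy. The step demands a climb of 15.0 kcal/mol to the saddle point. The barrier rests on a single starting conformer. The guess for the barrier, 13.0 kcal/mol, ended up 2.0 kcal/mol too low. The step ends 10.0 kcal/mol below its start. The profile gives 25.0 kcal/mol for the reverse step. The guess for the end minus the start, -4.0 kcal/mol, ended up 6.0 kcal/mol too high. Electronic energies hold no zero-point energy, while a hydrogen moves in this step. The earlier and later steps of the cycle were not calculated.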